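One molecule is a chain of three atoms, the other an aldehyde on a benzene ring, and the step as drawn reads `[CH:7]#[N+:8][S-:1].Fc1ccc([CH:3]=[O:2])cc1>>Fc1ccc([C@H:3]2[CH:7]=[N:8][S:1][O:2]2)cc1`. C7 bears one hydrogen and is joined by a triple bond to N8, which has a formal positive charge. N8 is bonded to S1, which has a formal negative charge and nothing else attached. C7 and S1 are the two ends of the chain, with N8 between them. C3 is the aldehyde carbon: it bears one hydrogen, is doubly bonded to O2 and sits on the benzene ring, with a fluorine atom at the ring position opposite.

The drawing has two new bonds, C7-C3 and S1-O2. The right-hand structure holds a five-membered ring and shows no formal charges. In that structure C7-N8 is drawn double where the left side has it triple, and C3-O2 is drawn single where the left side has it double. C3 there carries the benzene ring, one hydrogen, O2 and C7. As drawn, from left to right, this step is a 1,3-dipolar cycloaddition of a nitrile sulfide to a carbonyl group. This way round is one of two ways in which these two partners could add; calculation alone does not settle which way such partners take in an experiment.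

The drawing gives no energies and no distances; those come from the calculation. Unless something else is named, an energy here is an electronic energy at B3LYP-D3(BJ)/def2-SVP in the gas phase and a barrier is counted from the complex of the two partners. By bond order is meant the Wiberg bond order in the IAO basis.

Where on the path does the transition state lie? The transition state is reached at 48% of the stretch of the path in which the bonds change.

How far have the bonds changed at that point? Judged by how far the bond changes have come at the transition state, 41% on average (under 40% early, over 60% late), the transition state is central; the per cent of the stretch says where it lies on the way, which is another measure. Read from the reactant end, along the path the bonds change in one stage.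

What do C7-C3 and S1-O2 measure at the top of the climb? 49% of the way along the stretch of the path in which the bonds change, the electronic energy at B3LYP-D3(BJ)/def2-SVP in the gas phase lies 18.7 kcal/mol above the complex of the two partners; C7-C3 measures 1.92 Å (bond order 0.48), S1-O2 measures 2.44 Å (0.30).

How high is that climb? The calculation finds a barrier that comes to 18.7 kcal/mol in electronic energy above the complex of the two partners at B3LYP-D3(BJ)/def2-SVP in the gas phase. Right beside it stands a barrier that comes to 21.4 kcal/mol in electronic energy above the complex of the two partners at ωB97M-V/def2-TZVP//B3LYP-D3(BJ)/def2-SVP in the gas phase.

Where do C7-C3 and S1-O2 stand beyond the barrier? 96% of the way along the stretch of the path in which the bonds change, the electronic energy at B3LYP-D3(BJ)/def2-SVP in the gas phase lies 0.8 kcal/mol below the complex of the two partners; C7-C3 measures 1.54 Å (bond order 0.94), S1-O2 measures 1.95 Å (0.75). The point at 96% of that stretch is not the path's end: its energy stands 6.6 kcal/mol above the minimum at the product end of the path. The step as a whole carries a reaction energy of -7.4 kcal/mol in electronic energy between the minima at the two ends of the path at B3LYP-D3(BJ)/def2-SVP in the gas phase. This step's reaction energy is better taken from ωB97M-V/def2-TZVP, which on the same geometries gives -20.2 kcal/mol.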